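I start with what is drawn, and I write the step down: `N#Cc1cccc([N:6]=[N+:7]=[N-:1])c1.O=[N+]([O-])[C:9]1=[CH:3]CCC1>>N#Cc1cccc([N:6]2[N:7]=[N:1][C@@:9]3([N+](=O)[O-])CCC[C@@H:3]23)c1`

N6 carries the aryl ring, and that ring bears a cyano group. N7 sits in the middle of the azide and has the formal plus charge. N1 is the terminal nitrogen and has the formal minus charge. On the alkene, C9 carries the nitro group and C3 carries one hydrogen. The alkene lies in a five-membered carbon ring.

As drawn, from left to right, this step is a 1,3-dipolar cycloaddition of an azide to an alkene.

Two bonds must form: N6-C3 and N1-C9. C3-C9 and N6-N7 each drop to a single bond. The new ring holds N6, N7, N1, C9 and C3, and it shares C3-C9 with the carbon ring. In the product, C9 carries the nitro group and N1, and C3 keeps its hydrogen. Both C3 and C9 are drawn as stereocentres.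

Two things stay open for me: the place of the transition state on the path, and the order in which the two new bonds change. I need numbers for both.

Unless the sentence names something else, read every energy as electronic energy at B3LYP-D3(BJ)/def2-SVP in the gas phase and every barrier as measured from the complex of the two partners. Charges are IAO charges and bond orders are Wiberg bond orders in the IAO basis.

I keep my eye on N6-C3 and N1-C9 along the computed path. 2% of the way along the stretch of the path in which the bonds change, the electronic energy at B3LYP-D3(BJ)/def2-SVP in the gas phase lies 13.9 kcal/mol above the complex of the two partners; N6-C3 measures 2.46 Å (bond order 0.07), N1-C9 measures 2.67 Å (0.04).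

Where does the transition state lie? 43% of the stretch of the path in which the bonds change lies before the transition state.

In the calculation the saddle point carries a barrier that comes to 22.8 kcal/mol in electronic energy above the complex of the two partners at B3LYP-D3(BJ)/def2-SVP in the gas phase. Beside it stands a barrier that comes to 25.4 kcal/mol in electronic energy above the complex of the two partners at ωB97M-V/def2-TZVP//B3LYP-D3(BJ)/def2-SVP in the gas phase.

How far have the two new bonds come at that saddle point? The two forming bonds have made 34% of their change in bond order at the transition state, on average: by that measure (under 40% early, over 60% late) it is early; where it lies on the way, in per cent of the stretch, is another measure.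

Which of the two has come further there? N6-C3 and N1-C9 are about equally far along at the transition state.

Do N6-C3 and N1-C9 change together or one after the other? Along the path N6-C3 and N1-C9 change together. I check each bond on its own: N6-C3 reaches half of its change at 54% of the stretch of the path in which the bonds change, and N1-C9 reaches half of its change at 57% of that stretch. Along the path the bonds change in one stage.

Now I return to N6 and C3, then to N1 and C9, at a point beyond the saddle. 75% of the way along the stretch of the path in which the bonds change, the electronic energy at B3LYP-D3(BJ)/def2-SVP in the gas phase lies 9.9 kcal/mol above the complex of the two partners; N6-C3 measures 1.78 Å (bond order 0.73), N1-C9 measures 1.83 Å (0.71).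

At 75% of that stretch the path is not yet at its end: the energy there lies 27.9 kcal/mol above the minimum at the product end of the path. The step as drawn has a reaction energy that comes to -18.0 kcal/mol in electronic energy between the minima at the two ends of the path at B3LYP-D3(BJ)/def2-SVP in the gas phase.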